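In `C/[N:9]=[N+:6](\C)[N-:3]C1CC1.C1C[CH:1]=[CH:7]O1>>C[N:9]1[N:6](C)[N:3](C2CC2)[C@@H:1]2CCO[C@H:7]12`, what happens to the bonds N9-C7, N3-C1, N9-N6 and C7-C1, and what does the calculation make of the barrier of this step?

The step drawn here, read from left to right, is a 1,3-dipolar cycloaddition of an azimine to an alkene.

N9-C7 and N3-C1 have to be made, and each is a new bond between a nitrogen and a carbon. No bond is broken outright. N9-N6 drops to a single bond, and C7-C1 drops to a single bond. N6-N3 is drawn as a single bond on both sides of the arrow.

The azimine `C/[N:9]=[N+:6](\C)[N-:3]C1CC1` is an open chain of three nitrogen atoms, N9, N6 and N3, with a double bond between N9 and N6. N9 is one end of the chain and carries a methyl group. N6 stands in the middle, carries the second methyl group and bears the formal positive charge. N3 is the other end: it bears the formal negative charge and carries a cyclopropyl group.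

The alkene `C1C[CH:1]=[CH:7]O1` is a ring of five atoms, four carbons and one oxygen. Its double bond joins C1 and C7, and each of these two carbons carries one hydrogen. C7 is bonded to the ring oxygen, and C1 to a ring methylene group. N9 joins the carbon that carries the oxygen, and N3 joins the carbon that carries the methylene group.

At the transition state the reacting atoms form a ring of five atoms, and the shape is endo.

The product `C[N:9]1[C@H:7]2OCC[C@H:1]2[N:3](C2CC2)[N:6]1C` has a new saturated ring made up of N9, N6, N3, C1 and C7, which shares C7-C1 with the oxygen ring, and it is drawn with no formal charges. C7 now bears N9, the oxygen and one hydrogen; C1 bears N3, the methylene group and one hydrogen.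

Barriers from the separated molecules, in electronic energy, in the gas phase, on geometries optimised at B3LYP-D3(BJ)/def2-SVP.

This step's barrier is 12.6 kcal/mol at B3LYP-D3(BJ)/def2-SVP and 18.2 kcal/mol at B3LYP-D3(BJ)/def2-TZVP: it moves by +5.6 kcal/mol.

Of its class 154 steps are computed alike: for them that move has a median of +6.4 kcal/mol, and eight of ten lie between +4.5 kcal/mol and +7.8 kcal/mol: this step lies inside that span.

A next step of this class computed alike: its barrier at B3LYP-D3(BJ)/def2-SVP plus the class's median, give or take 1.9 kcal/mol, is what to expect at B3LYP-D3(BJ)/def2-TZVP: it held in eight of ten or more of these steps.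

This step's own sum, 19.0 kcal/mol, misses its barrier at B3LYP-D3(BJ)/def2-TZVP by 0.8 kcal/mol: within the allowance.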